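What does this step's barrier come to in two kinds of calculation, and what allowance belongs to a next step like it?

Let us begin with the groups on the reacting atoms, as drawn in `Cc1ccc([C@@H:7]([O:5][C:2](C)=[O:6])[CH3:8])cc1>>C[C:2]([OH:6])=[O:5].Cc1ccc([CH:7]=[CH2:8])cc1`. The ester is `C[C:2](=[O:6])[O:5][C@@H:7]([CH3:8])c1ccc(C)cc1`, the acetate of a secondary benzylic alcohol. C7 is its stereocentre and carries four things: the ester oxygen O5, the methyl carbon C8, one hydrogen, and a benzene ring with a methyl group para to the point of attachment. C8 stands next to C7, and H8 is one of its three hydrogens. O5 links C7 to C2, the acyl carbon, which also holds a methyl group and the carbonyl oxygen O6.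

The step drawn here, read from left to right, is an ester pyrolysis (syn elimination of an acid from a carboxylic or carbonic ester).

Now follow the bonds between those named atoms. H8-C8 breaks and H8-O6 forms, which hands H8 from the methyl carbon to the carbonyl oxygen. C7-O5 breaks, and this parts the ester into two molecules. At the saddle point, the reacting atoms H8, C8, C7, O5, C2 and O6 form a ring of six atoms. On the acyl side, O5-C2 rises to a double bond and C2-O6 drops to a single bond, giving acetic acid, `C[C:2](=[O:5])[OH:6]`, in which O6 bears the former H8. On the other side, C8-C7 rises to a double bond, giving the alkene `[CH2:8]=[CH:7]c1ccc(C)cc1`, a vinyl group on the same methyl-substituted ring, with the stereocentre at C7 gone.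

Both barriers are electronic energies in the gas phase, counted from the reactant at its lowest located minimum, on geometries from B3LYP-D3(BJ)/def2-SVP. This step's barrier reads 42.5 kcal/mol at B3LYP/def2-SVP and 42.3 kcal/mol at B3LYP-D3(BJ)/def2-SVP, a move by -0.2 kcal/mol. In its class, 151 steps computed alike, the same change comes to -0.2 kcal/mol in the median and to between -1.1 kcal/mol and +0.7 kcal/mol in eight of ten: this step lies inside that span. Between B3LYP/def2-SVP and B3LYP-D3(BJ)/def2-SVP the class's median move is small, -0.2 kcal/mol: on a next step of this class computed alike it is the allowance that counts: 0.9 kcal/mol around the barrier at B3LYP/def2-SVP with the median added, as in eight of ten or more of these steps. For this step the sum is 42.3 kcal/mol and the barrier at B3LYP-D3(BJ)/def2-SVP 42.3 kcal/mol: 0.0 kcal/mol apart, within the allowance; taken as it is, the barrier at B3LYP/def2-SVP misses that at B3LYP-D3(BJ)/def2-SVP by 0.2 kcal/mol; this step is one of the 151 steps counted.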